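`[CH2:2]=[N+:4]=[N-:9].Fc1cc(F)cc(C[C:3]#[CH:1])c1>>Fc1cc(F)cc(C[C:3]2=[CH:1][CH2:2][N:4]=[N:9]2)c1`

`C[CH:2]=[N+:4]=[N-:9].Fc1cc(F)cc(C[C:3]#[CH:1])c1>>C[C@@H:2]1[N:4]=[N:9][C:3](Cc2cc(F)cc(F)c2)=[CH:1]1`

Each of the two reactions drawn here, read from left to right, is a 1,3-dipolar cycloaddition of a diazo compound to an alkyne.

One change separates the two: the hydrogen member carries a hydrogen on C2 where the methyl member carries a methyl group. The diazo compound of the hydrogen member is diazomethane, that of the methyl member diazoethane. In each, C2 is doubly bonded to N4 and N4 doubly bonded to N9, with a formal plus charge on N4 and a formal minus charge on N9. The partner is the same molecule in both: a terminal alkyne, with C1 at the open end bearing one hydrogen and C3 bearing a methylene link to a benzene ring. That ring has two fluorines, each meta to the link.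

The same bonds change in both members. C2-C1 forms and N9-C3 forms, joining the two ends of the diazo group to the two alkyne carbons. C2-N4 drops to a single bond, and C1-C3 drops to a double bond. No bond breaks as drawn. The changed group sits directly on C2, an atom of the new C2-C1 bond, and stands outside the ring.

The products are five-membered rings running C3, C1, C2, N4, N9, with no formal charges left. In the hydrogen member's product C2 carries two hydrogens; in the methyl member's product C2 carries a hydrogen and the methyl group and is a stereocentre, drawn as one configuration.

A barrier means, for both members, the height above the separated molecules; the energies in both media rest on the geometries optimised in the gas phase; every barrier below is an electronic energy at B3LYP-D3(BJ)/def2-SVP; two barriers that lie 1.0 kcal/mol or less apart count as too close to call.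

The hydrogen member comes to a barrier of 13.3 kcal/mol in the gas phase, the methyl member to one of 10.6 kcal/mol: the two lie 2.7 kcal/mol apart, and the methyl member has the lower barrier.

In a conductor-like polarizable continuum model of toluene, the hydrogen member has a barrier of 14.0 kcal/mol and the methyl member one of 11.3 kcal/mol: the methyl member has the lower one, by 2.7 kcal/mol.

Going from the gas phase to the conductor-like model of toluene, the barrier of the hydrogen member moves by +0.7 kcal/mol, that of the methyl member by +0.7 kcal/mol: taken as the methyl member's barrier less the hydrogen member's, the gap is -2.7 kcal/mol before the change and after, no move to the tenth.

Taking the counted pairs of the class together, 326 pairs of 312 reactions, barriers move by 0.9 kcal/mol in the median, gaps by 0.3 kcal/mol, each taken without its sign; in eight of ten pairs the gap moves by 0.7 kcal/mol at most; counted over the 225 pairs whose gap is called in the gas phase: the same order in the conductor-like model of toluene in 211, the other order in none, too close to call in 14; this pair is one of those counted.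

With a further pair of the class in view, the gap in the gas phase carries over to the conductor-like model of toluene as it is, within 0.7 kcal/mol in eight cases of ten; the barriers themselves move at least twice as far: 0.9 kcal/mol in the median against 0.3 kcal/mol; how true the continuum model is lies outside these numbers.

Here the gap moves by 0.0 kcal/mol and so lies within the 0.7 kcal/mol that eight of ten keep; the order of the two holds, with the methyl member the lower in the gas phase as in the conductor-like model of toluene.

How often such an estimate holds was counted on some computed cases of the class; for further cases it may hold less often.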